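`C=C[C:2]#[N+:9][O-:7].C[C:4](C)=[CH:8]Cl`

Begin with the ring of five reacting atoms at the saddle point: C2, N9 and O7 come from one partner, C4 and C8 from the other. Read the reaction as drawn: `C=C[C:2]#[N+:9][O-:7].C[C:4](C)=[CH:8]Cl>>C=C[C:2]1=[N:9][O:7][C@H:8](Cl)[C:4]1(C)C`. What do you see on the left? One partner is a nitrile oxide: C2 is triple-bonded to N9, N9 carries a formal positive charge, and O7, bonded to N9, carries a formal negative charge. A vinyl group stands on C2. The other partner is an alkene with a double bond between C4 and C8. C4 bears two methyl groups, and C8 bears a chlorine atom and a hydrogen. So the chain C2, N9, O7 has two ends, and the alkene has two ends as well. Which end goes to which? Read the right side and you have the answer: C2-C4 forms and O7-C8 forms, both in the same step. The carbon of the alkene that meets O7 is thus the one with the chlorine, and the carbon with the two methyl groups meets C2.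

What becomes of the bonds already there? C2-N9 drops from a triple to a double bond, and C4-C8 drops to a single bond. Now follow single atoms. On the left, O7 is bonded to N9 alone; on the right, it is bonded to N9 and C8. C4 ends up bonded to C2, C8 and both methyl groups, with no hydrogen on it. C8 holds chlorine, hydrogen, O7 and C4, and it is a stereocentre, drawn with one configuration. The product is a five-membered ring of C2, N9, O7, C8 and C4, and it bears no formal charges. The vinyl group on C2 keeps its double bond as drawn on both sides. How high is this step? Each number in a solvent rests on single points at the gas-phase geometries, in electronic energy at B3LYP-D3(BJ)/def2-SVP, and is set against the gas phase; the barrier is counted from the complex of the two partners; up to 0.5 kcal/mol counts as about the same. For this step the calculation gives a barrier of 21.9 kcal/mol in the gas phase. For acetonitrile, the conductor-like model lowers the barrier by 0.4 kcal/mol; SMD lowers it by 0.4 kcal/mol: both count as about the same as in the gas phase. For toluene, the conductor-like model lowers the barrier by 0.2 kcal/mol; SMD raises it by 0.4 kcal/mol: both count as about the same as in the gas phase. Acetonitrile and toluene leave the barrier about where the other does, 0.2 kcal/mol apart, both in the conductor-like model. Charges are IAO charges. The labelled atoms are C2, N9 and O7 of the one partner and C4 and C8 of the other: C2-C4 and O7-C8 form, C2-N9 drops from a triple to a double bond, and C4-C8 drops to a single bond. The labelled atoms bear 0.25 e less charge, whatever its sign, at the transition state than at the reactant end of the path. Of every 100 steps computed alike whose labelled atoms bear over 0.10 e less charge, signs aside, at the transition state, acetonitrile in the conductor-like model lowers the barrier in 31, leaves it about the same in 36 and raises it in 33: this step is one of the 36 with about the same barrier; in SMD acetonitrile leaves this step's barrier about the same.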